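`C[C@@H:3]1[CH:2]=[C:8](c2ccccc2Cl)[CH2:6][N:5]=[N:7]1>>C/[CH:3]=[CH:2]\[C:8](c1ccccc1Cl)=[CH2:6].[N:5]#[N:7]`

`COC(OC)[C:8]1=[CH:2][C@@H:3](C)[N:7]=[N:5][CH2:6]1>>COC(OC)[C:8](/[CH:2]=[CH:3]\C)=[CH2:6].[N:7]#[N:5]`

As drawn, from left to right, either reaction is a retro-Diels-Alder loss of dinitrogen from a 3,6-dihydropyridazine to a diene.

One thing differs between the two reactants: the group on C8. The 2-chlorophenyl member carries there a benzene ring with chlorine on the carbon next to the point of attachment; the dimethoxymethyl member carries a single carbon bearing one hydrogen and two methoxy groups. Each reactant is a six-membered ring with two neighbouring nitrogens joined by a double bond, plus one carbon-carbon double bond. Going round it: C3, a stereocentre bearing a methyl group, then C2, C8, C6, N5, N7, and back to C3. C2 and C8 hold the carbon-carbon double bond; C6 is a methylene. In both members C3-N7 and C6-N5 break, and no new bond joins atoms that were apart. In the same step C3-C2 rises to a double bond, C8-C6 rises to a double bond, C2-C8 drops to a single bond, and N5-N7 rises to a triple bond. The changed group stands on C8, which keeps all its neighbours and is bonded directly to C6, an atom that loses its bond to nitrogen. The products are dinitrogen, from N5 and N7, and an open-chain diene: C6 is now a terminal methylene, C8 still bears the group, and C3 still bears its methyl, drawn cis to C8 across the C3-C2 double bond.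

The level and the medium stay the same throughout: B3LYP-D3(BJ)/def2-SVP, in the gas phase; each structure is optimised at B3LYP-D3(BJ)/def2-SVP, and the harmonic frequencies are computed on it at the same level; a barrier means, for both members, the height above the reactant at its lowest located minimum; two barriers that lie 1.0 kcal/mol or less apart count as too close to call; 298.15 K and 1 atm, ideal gas, are the conditions of the free energies.

The 2-chlorophenyl member's barrier stands at 15.2 kcal/mol and the dimethoxymethyl member's at 13.7 kcal/mol in electronic energy, a gap of 1.5 kcal/mol with the dimethoxymethyl member as the lower.

In free energy one finds a barrier of 13.1 kcal/mol for the 2-chlorophenyl member and of 12.0 kcal/mol for the dimethoxymethyl member: the dimethoxymethyl member has the lower barrier, by 1.1 kcal/mol.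

The change from electronic energy to free energy moves the 2-chlorophenyl member's barrier by -2.1 kcal/mol and the dimethoxymethyl member's by -1.7 kcal/mol; taken as the dimethoxymethyl member's barrier less the 2-chlorophenyl member's, the gap is -1.5 kcal/mol in electronic energy and -1.1 kcal/mol in free energy, a move of 0.4 kcal/mol.

Over 315 counted pairs, made of 253 reactions of this class, a barrier's move has a median size of 1.8 kcal/mol, a gap's move one of 0.4 kcal/mol, and eight of ten gaps move by no more than 0.7 kcal/mol; among the 144 pairs with a called gap in electronic energy the order is the same in free energy for 120, the other way round for none and too close to call for 24; this pair is one of those counted.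

For a further pair of this class, the gap in free energy is usually found within 0.7 kcal/mol of the gap in electronic energy; against a gap's 0.4 kcal/mol, a barrier's own median move is 1.8 kcal/mol: twice as much or more; these numbers are on the change of the kind of energy alone, not on how true the harmonic treatment is.

This pair's gap moves by 0.4 kcal/mol, within the allowance of 0.7 kcal/mol; the order of the two holds, with the dimethoxymethyl member the lower in electronic energy as in free energy.

How often such an estimate holds was counted on some computed cases of the class; for further cases it may hold less often.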